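Bonds to make and break, by label, in `COC[NH2+:9][BH3-:1].C[C:7](c1ccoc1)=[O:3]>>COC[NH:9][BH2:1].C[C@H:7](c1ccoc1)[OH:3]`: H1-C7 and H9-O3 form, B1-H1 and H9-N9 break. As drawn, from left to right, this step is a transfer of two hydrogens from an amine borane to a carbonyl group. The amine borane is `COC[NH2+:9][BH3-:1]`: N9 bears a formal positive charge and two hydrogens, H9 among them, and B1 bears a formal negative charge and three hydrogens, H1 among them. The remaining substituent on N9 is a methoxymethyl group, joined through its methylene carbon. The carbonyl partner is the ketone `C[C:7](c1ccoc1)=[O:3]`: C7 carries O3, a methyl group and a furan ring, and the ring is joined to C7 through a carbon one atom removed from the ring oxygen. H1 passes from B1 to C7, and H9 passes from N9 to O3. C7-O3 drops to a single bond. On the boron side the product is `COC[NH:9][BH2:1]`, neutral as drawn, with one hydrogen on N9 and two on B1. The other product is the alcohol `C[C@H:7](c1ccoc1)[OH:3]`, where C7 carries the former H1, O3, the methyl group and the ring, and is drawn with a defined configuration. Barriers are heights above the separated molecules; nothing was optimised in a solvent model: the gas-phase geometries are kept, and the energy in such a model is computed on them as they are; every barrier here is an electronic energy at B3LYP-D3(BJ)/def2-SVP. For this step a barrier of 3.2 kcal/mol in the gas phase stands beside one of 8.1 kcal/mol in a conductor-like polarizable continuum model of toluene; that makes a shift of +4.9 kcal/mol. Looking at all 63 counted steps of this class, the median of the shifts is +5.3 kcal/mol, and +4.6 kcal/mol to +5.9 kcal/mol is the span of eight in ten; this step does not belong to those counted and lies within that span. With a further step of the class in view, its barrier in the gas phase plus 5.3 kcal/mol stands for the one in the conductor-like model of toluene, the margin being 0.7 kcal/mol, the span's greatest distance from the median; the margin is as wide as the shift scatters in the class and says nothing of a model's accuracy. For the step at hand, 3.2 kcal/mol plus 5.3 kcal/mol gives 8.5 kcal/mol; in the conductor-like model of toluene the calculation finds 8.1 kcal/mol; the gap, 0.4 kcal/mol, lies inside the margin; without the 5.3 kcal/mol of the rule the gap is 4.9 kcal/mol.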